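The forecaster could see the two structures, the bonds that change, the level of theory, the medium and the question asked, but it could see no number from the calculation. The step is drawn as `CC(=O)[CH:8]=[N+:2]=[N-:6].COC[C:4]#[CH:7]>>COC[C:4]1=[CH:7][N:6]=[N:2][C@H:8]1C(C)=O`. The step drawn here, read from left to right, is a 1,3-dipolar cycloaddition of a diazo compound to an alkyne. Partner A is `CC(=O)[CH:8]=[N+:2]=[N-:6]`, which bears N2, N6 and C8, and partner B is `[CH:7]#[C:4]COC`, which bears C4 and C7.

As drawn, C8 of partner A bears a hydrogen and an acetyl group and is joined to N2 by a double bond. N2 carries a formal positive charge, and the terminal nitrogen N6 carries a formal negative charge. In partner B, C4 and C7 are joined by a triple bond; C4 bears a methoxymethyl group and C7 bears a hydrogen. Two bonds form, C8-C4 and N6-C7, and they close a ring of five atoms: C8, N2, N6, C7 and C4. In the product, C4-C7 and N2-N6 are drawn as double bonds and C8-N2 as a single bond.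

The forecaster reasoned that C8 would be the more nucleophilic terminus and would attach to the internal carbon C4. Negative character was expected to develop on C7. C8-C4 should therefore be the more developed bond at the transition state, with N6-C7 the longer of the two. Trading two pi bonds for two sigma bonds and a ring should make the step strongly exothermic, and the forecaster inferred a transition state early on the path. The acetyl group would be expected to pull electron density out of the diazo unit and to make C8 less nucleophilic. The forecaster judged that the methoxymethyl group would leave the alkyne roughly unactivated. It reasoned that a terminal alkyne would be a poor partner. The forecaster concluded that these features would push the barrier upward.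

The calculation now takes over. For the energies that follow, unless something else is named, an energy here is an electronic energy at ωB97X-D/def2-TZVP on geometries from B3LYP-D3(BJ)/def2-SVP in the gas phase and a barrier is counted from the separated molecules. For the step as a whole, the calculation gives a reaction energy that comes to -48.9 kcal/mol between the separate, relaxed molecules of the two sides, in electronic energy at ωB97X-D/def2-TZVP//B3LYP-D3(BJ)/def2-SVP in the gas phase. Of the two frontier pairings, the gap from the HOMO of partner B to the LUMO of partner A at B3LYP-D3(BJ)/def2-SVP, 5.2 eV, is smaller than the gap from the HOMO of partner A to the LUMO of partner B at B3LYP-D3(BJ)/def2-SVP, 7.4 eV. The height of the saddle point divides into the cost of reshaping each partner and the interaction of the reshaped pair. The 21.2 kcal/mol of electronic energy to distort partner A, the 10.2 kcal/mol of electronic energy to distort partner B and the electronic interaction energy of -17.9 kcal/mol between them add up to the barrier of 13.5 kcal/mol in electronic energy above the separated molecules at B3LYP-D3(BJ)/def2-SVP in the gas phase. The calculation arrives at a barrier of 20.0 kcal/mol above the separated molecules, in electronic energy at ωB97X-D/def2-TZVP//B3LYP-D3(BJ)/def2-SVP in the gas phase. The blind forecast of 20.0 kcal/mol for the barrier in electronic energy above the separated molecules at ωB97X-D/def2-TZVP//B3LYP-D3(BJ)/def2-SVP in the gas phase turned out exactly right, which counts as a hit.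

The geometry comes next. At the transition state the reacting atoms form a ring of five atoms, and the acetyl carbonyl on C8 is s-trans, with its oxygen on the side of its bond to C8 away from the double bond C8-N2. The optimised structure has C8-C4 at 2.27 Å at the transition state. The forecast of 2.22 Å for C8-C4 turned out 0.05 Å too short, which counts as a hit. The other new bond appears with N6-C7 at 2.19 Å. The forecast of 2.50 Å for N6-C7 turned out 0.31 Å too long. The guess that N6-C7 would be the longer of the two new bonds did not hold. The product structure has C8-C4 at 1.50 Å at the product end of the path and N6-C7 at 1.42 Å.

How far have the bonds come at the saddle point? Here the bond orders are of Wiberg's kind, in the IAO basis and the charges are IAO charges, at B3LYP-D3(BJ)/def2-SVP. Between the partners, partner A has given up 0.05 e of charge at the transition state, and partner B has taken up 0.05 e of charge at the transition state. Among the bonds already present, the structure shows a C8-N2 bond order of 1.26 at the transition state, a C4-C7 bond order of 2.51 and an N2-N6 bond order of 2.28. The new bonds show a C8-C4 bond order of 0.29 and an N6-C7 bond order of 0.32. C8-C4 has covered 29% of the way to its product bond order, and N6-C7 has covered 28% of the way to its product bond order. C8-C4 and N6-C7 are about equally far along at the transition state, and the path runs in one stage. The two forming bonds have made 28% of their change in bond order on average at the transition state. The blind forecast that the transition state would be early holds: the saddle point is early.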